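Bonds that change in `CC(=O)O[C:5]1=[CH:7][C@@H:9](C)[N:2]=[N:3][CH2:8]1>>CC(=O)O[C:5](/[CH:7]=[CH:9]\C)=[CH2:8].[N:2]#[N:3]`: C9-N2 and C8-N3 have to break, and no atoms that start unconnected end up joined. The rest is bond order. C9-C7 rises to a double bond, C5-C8 rises to a double bond, C7-C5 drops to a single bond, and N2-N3 goes from the double bond in the ring to the triple bond of dinitrogen.

Now the reactant, `CC(=O)O[C:5]1=[CH:7][C@@H:9](C)[N:2]=[N:3][CH2:8]1`. It is a six-membered ring, read round as C5, C7, C9, N2, N3, C8. C5 carries the acetoxy group through the ester oxygen and is double-bonded to C7. C9 is the stereocentre, with the methyl group and one hydrogen, and it is bonded to N2. C8 is the ring methylene, bonded to C5 and N3. The acetoxy group is a bystander: none of its bonds changes in this step.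

Three curly arrows do the bookkeeping as drawn, running round the ring: the pair of C9-N2 goes into C9-C7, the double-bond pair of C5-C7 goes into C5-C8, and the pair of C8-N3 goes into N2-N3. With both carbon-nitrogen bonds gone, the ring falls apart into `[CH2:8]=[C:5](/[CH:7]=[CH:9]\C)OC(C)=O` and `N#N`. In the diene `[CH2:8]=[C:5](/[CH:7]=[CH:9]\C)OC(C)=O`, C8 is a terminal methylene on C5, and the methyl group on C9 and C5 stand cis across C7-C9 as drawn. C9 is no longer a stereocentre. C5 still carries the acetoxy group, and C7-C5 is the single bond between the two double bonds.

What does it cost to pull the two carbon-nitrogen bonds apart?

Each number in a solvent rests on single points at the gas-phase geometries, in electronic energy at B3LYP-D3(BJ)/def2-SVP, and is set against the gas phase; the barrier is counted from the minimum at the reactant end of the path; up to 0.5 kcal/mol counts as about the same. The calculation finds a barrier of 13.0 kcal/mol in the gas phase for this loss of dinitrogen from the ring. The conductor-like model raises the barrier by 1.6 kcal/mol in acetonitrile and raises it by 0.9 kcal/mol in toluene. SMD raises the barrier by 2.3 kcal/mol in acetonitrile and raises it by 1.3 kcal/mol in toluene. The two continuum models part most for acetonitrile: SMD gives a barrier 0.7 kcal/mol higher than the conductor-like model. Charges are IAO charges. The labelled atoms are the ring carbons C5, C7, C9 and C8 and the ring nitrogens N2 and N3: C9-N2 and C8-N3 break, C9-C7 and C5-C8 rise to double bonds, C7-C5 drops to a single bond, and N2-N3 goes from double to triple. At the transition state the labelled atoms bear about as much charge, signs aside, as at the reactant end of the path. In every 100 steps computed alike whose labelled atoms bear about as much charge, signs aside, at the transition state, acetonitrile in the conductor-like model lowers the barrier in 51, raises it in 16 and leaves it about the same in 33: this step belongs to the 16 with the higher barrier; in SMD acetonitrile raises this step's barrier.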